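Draw the starting material, `C[C@@H:4]([O:8]O)[C@H:7](N)[C:1](=O)O`, and look at what sits on its two central carbons. C4 carries a methyl group and a hydroperoxy group, bound through O8. Its neighbour C7 carries an amino group and a carboxylic acid group, whose carbon is C1. So the peroxide oxygen and the acid carbon sit on adjacent carbons, and that is the pair I look at.

The step as drawn is `C[C@@H:4]([O:8]O)[C@H:7](N)[C:1](=O)O>>C/[CH:4]=[CH:7]\N.O=[C:1](O)[O:8]O`. Reading across the arrow, C1-O8 forms, C7-C1 breaks, C4-O8 breaks and C4-C7 rises to a double bond. O8 keeps its bond to the other oxygen, and the amino and methyl groups stay where they were. At the saddle point the reacting atoms C1, O8, C4 and C7 form a ring of four atoms. That saddle point and the minima on both sides were optimised at B3LYP-D3(BJ)/def2-SVP, and the other levels are single points on those geometries.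

How high is this saddle point at each level, and what separates the two ends of the path? Before any number, the convention: barriers are counted from the minimum at the reactant end of the path; unless something else is named they are given in electronic energy, in the gas phase, at B3LYP-D3(BJ)/def2-SVP. The level of the geometries gives a barrier of 61.6 kcal/mol in electronic energy above the minimum at the reactant end of the path at B3LYP-D3(BJ)/def2-SVP in the gas phase. The first single point gives a barrier of 66.0 kcal/mol in electronic energy above the minimum at the reactant end of the path at M06-2X/def2-TZVP//B3LYP-D3(BJ)/def2-SVP in the gas phase. The second single point gives a barrier of 63.9 kcal/mol in electronic energy above the minimum at the reactant end of the path at ωB97M-V/def2-TZVP//B3LYP-D3(BJ)/def2-SVP in the gas phase.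

Now the products against the starting material. The level of the geometries returns a reaction energy of 10.5 kcal/mol in electronic energy between the minima at the two ends of the path at B3LYP-D3(BJ)/def2-SVP in the gas phase. From the first single point comes a reaction energy of 10.8 kcal/mol in electronic energy between the minima at the two ends of the path at M06-2X/def2-TZVP//B3LYP-D3(BJ)/def2-SVP in the gas phase. From the second comes a reaction energy of 11.3 kcal/mol in electronic energy between the minima at the two ends of the path at ωB97M-V/def2-TZVP//B3LYP-D3(BJ)/def2-SVP in the gas phase.

What does each single point do to the barrier, set against the level of the geometries? For the first, in electronic energy in the gas phase, the change from B3LYP-D3(BJ)/def2-SVP to M06-2X/def2-TZVP//B3LYP-D3(BJ)/def2-SVP raises the barrier, counted from the minimum at the reactant end of the path, by 4.5 kcal/mol. For the second, in electronic energy in the gas phase, the change from B3LYP-D3(BJ)/def2-SVP to ωB97M-V/def2-TZVP//B3LYP-D3(BJ)/def2-SVP raises the barrier, counted from the minimum at the reactant end of the path, by 2.4 kcal/mol.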